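Look at the step as drawn, `C[S@@:4](=O)C1CC1.C1CC1[C:2](=[O:7])[O:9][OH:3]>>C[S@@:4](=O)(C1CC1)=[O:3].C1CC1[C:2]([OH:7])=[O:9]`: S4-O3 and H3-O7 form, O3-H3 and O3-O9 break. On the acid side, O9-C2 rises to a double bond and C2-O7 drops to a single bond. Each partner carries a three-membered carbon ring, and the drawing leaves both rings untouched.

As drawn, from left to right, this step is an oxidation of a sulfoxide to a sulfone by a peracid. The barrier is computed for the neutral sulfoxide and the neutral peracid in the gas phase, so it gives no rate, and this step alone does not show how a sulfoxide compares with its sulfide.

So what is open for you here? How high is the saddle point of this step? From which starting point do you count it? And what happens to the figure when you change the method and keep the same geometries?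

Before any figure, fix the terms: unless something else is named, an energy here is an electronic energy at ωB97M-V/def2-TZVP on geometries from B3LYP-D3(BJ)/def2-SVP in the gas phase and a barrier is counted from the separated molecules.

How high, then? The calculation gives this step a 17.2 kcal/mol barrier above the separated molecules, in electronic energy at ωB97M-V/def2-TZVP//B3LYP-D3(BJ)/def2-SVP in the gas phase.

Now move the zero. Two partners can also form a complex, and that minimum is a starting point of its own. Counted from there, the step has a 20.8 kcal/mol barrier above the complex of the two partners, in electronic energy at ωB97M-V/def2-TZVP//B3LYP-D3(BJ)/def2-SVP in the gas phase.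

What separates the two zeros at the method that produced the geometries? Counted from the complex of the two partners the barrier in electronic energy at B3LYP-D3(BJ)/def2-SVP in the gas phase is 5.7 kcal/mol higher than counted from the separated molecules. The depth of the complex is no sharp number here: in a double-zeta basis close partners borrow each other's basis functions, and that lowers both the complex and the transition state by a few kcal/mol against the separated molecules.

Now hold every structure fixed and change only the method. What do you get? With the saddle point and the minima on both sides kept as optimised at B3LYP-D3(BJ)/def2-SVP, the barrier in electronic energy above the separated molecules in the gas phase comes to 5.6 kcal/mol at B3LYP-D3(BJ)/def2-SVP, 4.1 kcal/mol at B3LYP-D3(BJ)/6-31G(d), 9.1 kcal/mol at PBE0-D3(BJ)/def2-SVP, 15.7 kcal/mol at ωB97X-D/def2-SVP and 17.2 kcal/mol at ωB97M-V/def2-TZVP.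

Which way does each method move the figure, set against the method of the geometries? Take them one at a time. To begin with, going from B3LYP-D3(BJ)/def2-SVP to B3LYP-D3(BJ)/6-31G(d)//B3LYP-D3(BJ)/def2-SVP, in electronic energy in the gas phase, lowers the barrier, counted from the separated molecules, by 1.5 kcal/mol. Next, going from B3LYP-D3(BJ)/def2-SVP to PBE0-D3(BJ)/def2-SVP//B3LYP-D3(BJ)/def2-SVP, in electronic energy in the gas phase, raises the barrier, counted from the separated molecules, by 3.5 kcal/mol. And lastly, going from B3LYP-D3(BJ)/def2-SVP to ωB97X-D/def2-SVP//B3LYP-D3(BJ)/def2-SVP, in electronic energy in the gas phase, raises the barrier, counted from the separated molecules, by 10.1 kcal/mol.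

Where does the step lead, once you are over the saddle point? The path ends with a -65.4 kcal/mol reaction energy between the minima at the two ends of the path, in electronic energy at B3LYP-D3(BJ)/def2-SVP in the gas phase. The same path carries a -79.3 kcal/mol reaction energy between the minima at the two ends of the path, in electronic energy at ωB97M-V/def2-TZVP//B3LYP-D3(BJ)/def2-SVP in the gas phase.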